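`Fc1ccccc1[C:5]1=[CH:7][CH2:11][CH:1]=[CH:8][CH2:10]1>>Fc1ccccc1-[c:5]1[cH:7][cH:11][cH:1][cH:8][cH:10]1.[H][H]`

`F[C:5]1=[CH:7][CH2:11][CH:1]=[CH:8][CH2:10]1>>F[c:5]1[cH:7][cH:11][cH:1][cH:8][cH:10]1.[H][H]`

As drawn, from left to right, either reaction is a loss of dihydrogen from a cyclohexa-1,4-diene to an arene.

One swap separates the two structures: the group on C5 is a 2-fluorophenyl ring in the 2-fluorophenyl member and a single fluorine atom in the fluoro member. All the rest of the reactant is shared. Each molecule is a six-membered carbon ring, running C5, C7, C11, C1, C8, C10 and back to C5. C7-C5 and C8-C1 are its two double bonds, and C11 and C10 are its two saturated ring carbons, each a methylene carrying two hydrogens. In the 2-fluorophenyl member, C5 holds a benzene ring through a carbon-carbon single bond, and that ring's fluorine stands on the carbon next to the point of attachment. In the fluoro member, the fluorine is bonded straight to C5. Both reactions involve the same three bonds: H11-H10 forms, C11-H11 breaks and C10-H10 breaks. The changed group sits on C5, which keeps its bond to that group and stands next to C10, the atom whose bond to H10 breaks. The products are dihydrogen and a benzene ring: it bears the 2-fluorophenyl group in the 2-fluorophenyl member and fluorine in the fluoro member.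

Every barrier below is an electronic energy in the gas phase; a gap is called only where it is larger than 1.0 kcal/mol; the two barriers have one kind of zero: the reactant at its lowest located minimum; both levels are asked on one set of geometries, optimised at B3LYP-D3(BJ)/def2-SVP.

The barriers at B3LYP/def2-SVP are 48.2 kcal/mol for the 2-fluorophenyl member and 52.4 kcal/mol for the fluoro member, a gap of 4.2 kcal/mol with the 2-fluorophenyl member as the lower.

For the 2-fluorophenyl member the barrier at B3LYP-D3(BJ)/def2-SVP is 45.9 kcal/mol, for the fluoro member it is 50.2 kcal/mol: the 2-fluorophenyl member has the lower one, by 4.3 kcal/mol.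

Set against B3LYP/def2-SVP, B3LYP-D3(BJ)/def2-SVP moves the 2-fluorophenyl member's barrier by -2.3 kcal/mol and the fluoro member's by -2.2 kcal/mol; the gap between the two, counted as the fluoro member's barrier less the 2-fluorophenyl member's, changes from +4.2 kcal/mol to +4.3 kcal/mol, by 0.1 kcal/mol.

With 107 pairs of 71 reactions of this class counted, 2.2 kcal/mol is the median size of a barrier's move and 0.1 kcal/mol that of a gap's; eight of ten gaps move by 0.2 kcal/mol or less; of the 46 pairs whose gap is called at B3LYP/def2-SVP, the order is kept at B3LYP-D3(BJ)/def2-SVP by 43, turned round by none and too close to call for 3; the count holds this pair too.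

Should a further pair of this class come up, the gap at B3LYP/def2-SVP stands for the gap at B3LYP-D3(BJ)/def2-SVP, give or take 0.2 kcal/mol in eight cases of ten; against a gap's 0.1 kcal/mol, a barrier's own median move is 2.2 kcal/mol: twice as much or more; none of these numbers says how accurate either level is.

This pair's own move of the gap, 0.1 kcal/mol, lies within the 0.2 kcal/mol of eight in ten; the order of the two holds, with the 2-fluorophenyl member the lower at B3LYP/def2-SVP as at B3LYP-D3(BJ)/def2-SVP.

How often such an estimate holds was counted on some computed cases of the class; for further cases it may hold less often.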